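The question is what happens along the path of the step `[NH:8]=[NH:6].C[CH:3]=[O:7]>>C[CH2:3][OH:7].[N:8]#[N:6]`, where its transition state lies, and how its bonds change relative to one another.

At the reactant end of the path stand two molecules. One is `[NH:8]=[NH:6]`: N8 and N6 are joined by a double bond, and each nitrogen carries one hydrogen, H8 on N8 and H6 on N6. The other is `C[CH:3]=[O:7]`: C3 carries a methyl group and one further hydrogen, and it is joined to O7 by a double bond. The step drawn here, read from left to right, is a transfer of two hydrogens from cis-diimide to a carbonyl group.

Reading the two sides of the drawing against each other gives the bonds at stake. H8 leaves N8 and ends on C3, and H6 leaves N6 and ends on O7. Two bonds form, H8-C3 and H6-O7, and two break, H8-N8 and N6-H6. On the right of the arrow stand `C[CH2:3][OH:7]` and `[N:8]#[N:6]`. As drawn, C3-O7 drops to a single bond and N8-N6 rises to a triple bond.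

The rest is for the calculation to settle. The level is B3LYP-D3(BJ)/def2-SVP in the gas phase and the energies are given in electronic energy, unless something else is named; a barrier is counted from the complex of the two partners. Bond orders are Wiberg bond orders in the IAO basis.

Where does the transition state lie? The transition state lies at 29% of the stretch of the path in which the bonds change. Judged by how far the bond changes have come, the transition state is early. The atoms to look at there are H8, moving from N8 to C3, and H6, moving from N6 to O7. 29% into the stretch of the path in which the bonds change, the electronic energy at B3LYP-D3(BJ)/def2-SVP in the gas phase stands at 1.7 kcal/mol above the complex of the two partners; H8-C3 is 1.60 Å long (bond order 0.22), H6-O7 is 1.43 Å long (0.24), H8-N8 is 1.15 Å long (0.69), N6-H6 is 1.13 Å long (0.66). The climb in the calculation comes out as a barrier of 1.7 kcal/mol in electronic energy above the complex of the two partners at B3LYP-D3(BJ)/def2-SVP in the gas phase. Beside it stands a barrier of 6.8 kcal/mol in electronic energy above the complex of the two partners at ωB97M-V/def2-TZVP//B3LYP-D3(BJ)/def2-SVP in the gas phase.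

How far has each of the four bonds come at the transition state? At the transition state, H8-C3, H6-O7, H8-N8 and N6-H6 are about equally far along.

Do the bonds change together or one after the other? Along the path H6-O7 and H8-C3 change together, and along the path N6-H6 and H8-N8 change together. On the side of H8, H8-C3 reaches half of its change at 42% of the stretch of the path in which the bonds change, and H8-N8 reaches half of its change at 42% of that stretch. On the side of H6, H6-O7 reaches half of its change at 41% of that stretch, and N6-H6 reaches half of its change at 41% of that stretch. Along the path the bonds change in one stage.

Once more the atoms to look at are H8, with C3 and N8, and H6, with O7 and N6. 98% into the stretch of the path in which the bonds change, the electronic energy at B3LYP-D3(BJ)/def2-SVP in the gas phase stands at 50.4 kcal/mol below the complex of the two partners; H8-C3 is 1.10 Å long (bond order 0.90), H6-O7 is 0.97 Å long (0.81), H8-N8 is 1.94 Å long (0.04), N6-H6 is 1.81 Å long (0.07). At 98% of that stretch the path is not yet at its end: the energy there lies 9.2 kcal/mol above the minimum at the product end of the path. The calculation gives a -59.6 kcal/mol reaction energy in electronic energy between the minima at the two ends of the path at B3LYP-D3(BJ)/def2-SVP in the gas phase. For steps of this kind the more reliable ωB97M-V/def2-TZVP puts the reaction energy about 9 kcal/mol lower than B3LYP-D3(BJ)/def2-SVP does, which would make it about -69 kcal/mol for this step.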